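The tert-butyl member: `CC(C)(C)[C:7]1=[CH:11][C@:8]2(C(F)(F)F)[C:5](=O)[O:2][C@H:9]1[CH:4]=[CH:1]2>>O=[C:5]=[O:2].CC(C)(C)[c:7]1[cH:9][cH:4][cH:1][c:8](C(F)(F)F)[cH:11]1`

The methoxy member: `CO[C:7]1=[CH:11][C@@:8]2(C(F)(F)F)[C:5](=O)[O:2][C@@H:9]1[CH:4]=[CH:1]2>>O=[C:5]=[O:2].CO[c:7]1[cH:9][cH:4][cH:1][c:8](C(F)(F)F)[cH:11]1`

The two reactions shown share their class: either one, taken from left to right as drawn, is a retro-Diels-Alder loss of carbon dioxide from the bicyclic adduct of a 2-pyrone and an alkyne.

Both members start from one bicyclic frame, with C8 and C9 as its bridgeheads and three two-atom bridges between them: C7 and C11, C4 and C1, O2 and C5. C5 carries the carbonyl oxygen, C8 the trifluoromethyl group, and C9 a hydrogen. Each right-hand side holds two molecules: carbon dioxide, made up of C5, O2 and the carbonyl oxygen, and a benzene ring built from C7, C9, C4, C1, C8 and C11. Two bonds of the left-hand side are gone on the right: C8-C5 and C9-O2. Neither right-hand side joins a pair of atoms that is unjoined on the left. What it has instead are bonds of changed order as drawn: O2-C5 rises to a double bond, C8-C1, C8-C11, C4-C9 and C9-C7 gain double-bond character, and C1-C4 and C11-C7, double on the left, drop to bonds of the benzene ring.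

The one group that is changed stands on C7: tert-butyl in the tert-butyl member, methoxy in the methoxy member. On the left-hand side C7 is a doubly bonded bridge carbon, itself an atom whose ring bonds change, next to C9, which loses O2, and two bonds from C8, which loses C5. On the right-hand side the group stands on the same atom, now a benzene ring carbon between C9 and C11, with C11 lying between it and C8.

The same structures, optimised at B3LYP-D3(BJ)/def2-SVP, are used for both kinds of energy, and the harmonic frequencies come from that level; what is compared throughout is the reaction energy at B3LYP-D3(BJ)/def2-SVP in the gas phase; lower means further towards the negative; at 1.0 kcal/mol or less apart, two reaction energies are too close to call; both reaction energies are defined alike: the difference between the separate, relaxed molecules of the two sides, with the left-hand side subtracted; a molecule's zero-point-corrected energy takes in, beside the electronic energy, the energy that its harmonic vibrations keep at absolute zero.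

For the reaction energy in electronic energy the calculation returns -46.5 kcal/mol for the tert-butyl member and -48.5 kcal/mol for the methoxy member; the two differ by 2.0 kcal/mol, with the methoxy member the lower.

The tert-butyl member's reaction energy in the zero-point-corrected energy amounts to -48.1 kcal/mol, the methoxy member's to -50.4 kcal/mol; the difference comes to 2.3 kcal/mol, and the lower value belongs to the methoxy member.

The difference, the methoxy member's reaction energy less the tert-butyl member's, is itself a reaction energy: that of a formal exchange, the methoxy member's reaction run forwards and the tert-butyl member's run backwards.

From electronic energy to the zero-point-corrected energy, -1.6 kcal/mol is the shift of the tert-butyl member's reaction energy and -1.9 kcal/mol that of the methoxy member's; with its sign, the difference is -2.0 kcal/mol before and -2.3 kcal/mol after the change, 0.3 kcal/mol apart.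

For 326 pairs from 245 reactions of the class, one reaction energy shifts by 1.8 kcal/mol and a pair's difference by 0.1 kcal/mol (median sizes); in eight pairs out of ten the difference changes by 0.2 kcal/mol at most; of 247 pairs with a lower member in electronic energy, that member is still the lower in the zero-point-corrected energy in 240, the other one in none, and the call is too close in 7; this pair was itself counted.

If a further pair from the class is to be judged, carry the difference in electronic energy over unchanged; eight times out of ten the difference in the zero-point-corrected energy lies within 0.2 kcal/mol of that; the lower member stays the lower in 240 of 247 pairs that can be ranked; one reaction energy alone shifts by 1.8 kcal/mol in the median, at least double the 0.1 kcal/mol of a difference; the counts compare one setting with the other and give no verdict on the harmonic treatment.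

This pair's own difference changes by 0.3 kcal/mol between the two settings, outside the rule's 0.2 kcal/mol; the ranking is the same both times: the methoxy member lies lower in electronic energy and in the zero-point-corrected energy.

How often such an estimate holds was counted on some computed cases of the class; for further cases it may hold less often.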